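`COCC[C@@:7]1(F)[N:3]=[N:4]1`

A: C7 carries a fluorine and a chain of two methylene groups that ends in a methoxy group. C7 also sits in a three-membered ring with N3 and N4, and those two nitrogens are joined by a double bond. The step as drawn is `COCC[C@@:7]1(F)[N:3]=[N:4]1>>COCC[C:7]F.[N:3]#[N:4]`.

B: What changes on going from left to right?

A: C7-N3 and C7-N4 break in the same step. The fluorine and the chain stay on C7 on the right, in `COCC[C]F`, and N3 and N4 leave as `N#N`, drawn with a triple bond between them.

B: So the ring opens at both of its carbon-nitrogen bonds, and the nitrogen pair goes off as a molecule of its own. What do you call the step?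

A: The step drawn here, read from left to right, is a loss of dinitrogen from a diazirine to a carbene.

B: Where does the geometry come from?

A: The saddle point and the minima on both sides were optimised at B3LYP-D3(BJ)/def2-SVP. Every other level here is a single point on those structures.

B: Then some things are open. How high is the barrier at that level? What number does each other level give for this one saddle point? And what reaction energy does each level give?

A: The setting, unless another is named: electronic energy, B3LYP-D3(BJ)/def2-SVP, the gas phase, with a barrier measured from the reactant at its lowest located minimum. For this step the calculation finds a 36.7 kcal/mol barrier at B3LYP-D3(BJ)/def2-SVP in the gas phase, in electronic energy, above the reactant at its lowest located minimum.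

B: And B3LYP/def2-SVP on those structures?

A: That single point gives a 37.4 kcal/mol barrier at B3LYP/def2-SVP//B3LYP-D3(BJ)/def2-SVP in the gas phase, in electronic energy, above the reactant at its lowest located minimum.

B: Next basis set, B3LYP-D3(BJ)/def2-TZVP?

A: Here the step shows a 32.6 kcal/mol barrier at B3LYP-D3(BJ)/def2-TZVP//B3LYP-D3(BJ)/def2-SVP in the gas phase, in electronic energy, above the reactant at its lowest located minimum.

B: And the last level, M06-2X/6-31G(d)?

A: The saddle point comes out with a 41.7 kcal/mol barrier at M06-2X/6-31G(d)//B3LYP-D3(BJ)/def2-SVP in the gas phase, in electronic energy, above the reactant at its lowest located minimum.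

B: Now the reaction energies, for the same four levels and in the same order.

A: For the two sides the set opens with a reaction energy of 14.7 kcal/mol at B3LYP-D3(BJ)/def2-SVP in the gas phase, in electronic energy, between the separate, relaxed molecules of the two sides. Next comes a reaction energy of 12.2 kcal/mol at B3LYP/def2-SVP//B3LYP-D3(BJ)/def2-SVP in the gas phase, in electronic energy, between the separate, relaxed molecules of the two sides.

B: And the remaining two?

A: The third value is a reaction energy of 7.5 kcal/mol at B3LYP-D3(BJ)/def2-TZVP//B3LYP-D3(BJ)/def2-SVP in the gas phase, in electronic energy, between the separate, relaxed molecules of the two sides. The fourth is a reaction energy of 17.0 kcal/mol at M06-2X/6-31G(d)//B3LYP-D3(BJ)/def2-SVP in the gas phase, in electronic energy, between the separate, relaxed molecules of the two sides.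

B: Back to the barriers. Set each one against the geometry's own level, in the order we took them.

A: From B3LYP-D3(BJ)/def2-SVP to B3LYP/def2-SVP//B3LYP-D3(BJ)/def2-SVP the barrier, counted from the reactant at its lowest located minimum, moves by 0.7 kcal/mol: the two values count as about the same; both barriers are in electronic energy in the gas phase.

B: And the next one, with B3LYP-D3(BJ)/def2-TZVP?

A: From B3LYP-D3(BJ)/def2-SVP to B3LYP-D3(BJ)/def2-TZVP//B3LYP-D3(BJ)/def2-SVP the barrier, counted from the reactant at its lowest located minimum, falls by 4.1 kcal/mol; both barriers are in electronic energy in the gas phase.

B: And the last one, with M06-2X/6-31G(d)?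

A: From B3LYP-D3(BJ)/def2-SVP to M06-2X/6-31G(d)//B3LYP-D3(BJ)/def2-SVP the barrier, counted from the reactant at its lowest located minimum, rises by 5.0 kcal/mol; both barriers are in electronic energy in the gas phase.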